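`CC(C)(C)[C:1]1=[CH:9][CH2:7]O[CH2:8]1>>CC(C)(C)[c:1]1[cH:9][cH:7]o[cH:8]1.[H][H]`

`Cl[C:1]1=[CH:9][CH2:7]O[CH2:8]1>>Cl[c:1]1[cH:9][cH:7]o[cH:8]1.[H][H]`

The two reactions drawn here belong to one class: read from left to right, each is a loss of dihydrogen from a five-membered ring (a 1,4-elimination across the ring).

In the tert-butyl member and the chloro member alike, the starting molecule is a dihydrofuran: a five-membered ring of C1, C9, C7, the ring oxygen and C8, with a double bond between C1 and C9. H7 sits on C7 and H8 on C8, the two carbons joined to the oxygen. In both, H7-C7 breaks, C8-H8 breaks and H7-H8 forms. Around the ring, C9-C1 drops to a single bond, C7-C9 rises to a double bond, and C1-C8 rises to a double bond. One group changes: C1 carries a tert-butyl group in the tert-butyl member and a chlorine atom in the chloro member. C1 is in none of the three bonds that form or break; it stands next to C8, and C9 lies between it and C7. The products are dihydrogen and a furan that keeps its group on C1.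

All barriers here are electronic energies in the gas phase; no structure is optimised anew for either level: the geometries are those of B3LYP-D3(BJ)/def2-SVP; which barrier is the lower is said only for gaps over 1.0 kcal/mol; a barrier means, for both members, the height above the reactant at its lowest located minimum.

At B3LYP-D3(BJ)/def2-SVP the barrier is 51.1 kcal/mol for the tert-butyl member and 52.6 kcal/mol for the chloro member; between the two lies a gap of 1.5 kcal/mol, the tert-butyl member being the lower.

At ωB97M-V/def2-TZVP one finds a barrier of 53.9 kcal/mol for the tert-butyl member and of 55.5 kcal/mol for the chloro member; the tert-butyl member's is the lower by 1.6 kcal/mol.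

Set against B3LYP-D3(BJ)/def2-SVP, ωB97M-V/def2-TZVP moves the tert-butyl member's barrier by +2.8 kcal/mol and the chloro member's by +2.9 kcal/mol; with its sign, as the chloro member's barrier less the tert-butyl member's, the gap reads +1.5 kcal/mol and then +1.6 kcal/mol: a move of 0.1 kcal/mol.

Taking the counted pairs of the class together, 213 pairs of 178 reactions, a single barrier moves by a median of 2.7 kcal/mol, the gap of a pair by a median of 0.1 kcal/mol, signs left aside; eight of ten gaps keep within 0.3 kcal/mol; counted over the 60 pairs whose gap is called at B3LYP-D3(BJ)/def2-SVP: the same order at ωB97M-V/def2-TZVP in 56, the other order in none, too close to call in 4; the count holds this pair too.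

Turning to a further pair of the class, the gap at B3LYP-D3(BJ)/def2-SVP carries over to ωB97M-V/def2-TZVP as it is, within 0.3 kcal/mol in eight cases of ten; against a gap's 0.1 kcal/mol, a barrier's own median move is 2.7 kcal/mol: twice as much or more; what is counted is how the change of level carries through a pair, not the error of either level.

This pair's own move of the gap, 0.1 kcal/mol, lies within the 0.3 kcal/mol of eight in ten; the pair's order holds: the tert-butyl member has the lower barrier at B3LYP-D3(BJ)/def2-SVP and at ωB97M-V/def2-TZVP.

How often such an estimate holds was counted on some computed cases of the class; for further cases it may hold less often.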